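`CCC[S@@:4](=[O:1])[S:3][CH3:7]>>CCC[S:4][OH:1].[S:3]=[CH2:7]`

`Brc1ccc([S@:4]([S:3][CH3:7])=[O:1])cc1>>[CH2:7]=[S:3].Brc1ccc([S:4][OH:1])cc1`

The pair shown is made of two reactions of a single class: from left to right as drawn, a syn elimination of a thiosulfinate over five centres, giving a thiocarbonyl compound and a sulfenic acid each time.

The propyl member and the 4-bromophenyl member share one reacting core on the left-hand side: a thiosulfinate in which S4 carries a double bond to O1 and a single bond to S3, and S3 carries a methyl group, C7, with H7 as one of its three hydrogens. Each left-hand side is one molecule, and each right-hand side is two. One of these two is the thiocarbonyl compound, made of C7 and S3 with two hydrogens on C7, identical in both members. The other is the sulfenic acid, in which S4 is bonded to O1 and O1 to the former H7. The right-hand side has H7-O1 as a new bond. H7-C7 and S3-S4 are lost. C7-S3 rises to a double bond, and S4-O1 drops to a single bond. The one group changed is the group on S4: a propyl chain, attached through its end carbon, in the propyl member, and a 4-bromophenyl ring, attached through the ring carbon opposite bromine, in the 4-bromophenyl member. On the left-hand side this group sits directly on S4, an atom whose bonds change. On the right-hand side it sits on S4 in the sulfenic acid, next to O1.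

In the solvent model no structure is relaxed again: reactants and products stand as optimised in the gas phase; a reaction energy is, for both members, the difference between the separate, relaxed molecules of the two sides, left-hand side subtracted from right-hand side; lower means further towards the negative; at 1.0 kcal/mol or less apart, two reaction energies are too close to call; the level B3LYP-D3(BJ)/def2-SVP and electronic energy are common to the four reaction energies.

In the gas phase the reaction energy of the propyl member is 21.8 kcal/mol and that of the 4-bromophenyl member 20.7 kcal/mol; the difference comes to 1.1 kcal/mol, and the lower value belongs to the 4-bromophenyl member.

Taken in a conductor-like polarizable continuum model of acetonitrile, the reaction energy is 20.1 kcal/mol in the propyl member's case and 18.4 kcal/mol in the 4-bromophenyl member's; the two differ by 1.7 kcal/mol, with the 4-bromophenyl member the lower.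

Subtracting the propyl member's reaction energy from the 4-bromophenyl member's gives the energy of a formal exchange: the 4-bromophenyl member's reaction forwards, the propyl member's backwards.

The propyl member's reaction energy shifts by -1.7 kcal/mol between the gas phase and the conductor-like model of acetonitrile; the 4-bromophenyl member's shifts by -2.3 kcal/mol; the difference reads -1.1 kcal/mol in the gas phase and -1.7 kcal/mol in the conductor-like model of acetonitrile and so changes by 0.6 kcal/mol.

From 51 reactions of this class 64 pairs were formed and counted: the median shift of a reaction energy is 2.3 kcal/mol in size, the median change of a difference 0.5 kcal/mol; eight in ten differences change by 1.2 kcal/mol or less; of 52 pairs with a lower member in the gas phase, that member is still the lower in the conductor-like model of acetonitrile in 47, the other one in none, and the call is too close in 5; this pair was itself counted.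

On a further pair from this class, the difference in the gas phase is kept as the estimate in the conductor-like model of acetonitrile, with 1.2 kcal/mol either way covering eight cases out of ten; the lower member stays the lower in 47 of 52 pairs that can be ranked; one reaction energy alone shifts by 2.3 kcal/mol in the median, at least double the 0.5 kcal/mol of a difference; the 1.2 kcal/mol reflects how the differences scatter, not how accurate the continuum model is.

Held against that rule, this pair's difference changes by 0.6 kcal/mol, within the rule's 1.2 kcal/mol; the ranking is the same both times: the 4-bromophenyl member lies lower in the gas phase and in the conductor-like model of acetonitrile.

How often such an estimate holds was counted on some computed cases of the class; for further cases it may hold less often.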